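Student: How high is the barrier of this step, and how far does the number differ from one level of theory to the next?

Tutor: Let us start from the drawing, `O[CH2:4][CH3:5].N/[N:1]=[CH:8]\N>>O[CH:4]=[CH2:5].N[NH:1][CH2:8]N`. On the left stand two molecules. In one, C4 carries the hydroxyl group and C5 is the carbon next to it, a methyl end as drawn. In the other, C8 carries an amino group, N1 carries another amino group, and these two atoms are joined by a double bond. Now compare the two sides. H4 is bonded to C4 on the left and to C8 on the right, and H5 is bonded to C5 on the left and to N1 on the right. So C4-H4 and C5-H5 break, H4-C8 and H5-N1 form, C4-C5 rises to a double bond, and C8-N1 drops to a single bond.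

At the saddle point of this step the reacting atoms form a ring of six atoms: C4, H4, C8, N1, H5 and C5. That saddle point and the minima on both sides were optimised at B3LYP-D3(BJ)/def2-SVP. Two further levels, M06-2X/def2-TZVP and ωB97M-V/def2-TZVP, are single points on those geometries. So questions stand open. What does going to M06-2X/def2-TZVP do to the barrier? What does going to ωB97M-V/def2-TZVP do to it? And how high is the barrier at each of the three levels?

One convention for all that comes: energies are given in electronic energy at B3LYP-D3(BJ)/def2-SVP in the gas phase, unless something else is named, and a barrier is counted from the separated molecules. Take the shifts in that order, one level at a time. Set against B3LYP-D3(BJ)/def2-SVP, M06-2X/def2-TZVP//B3LYP-D3(BJ)/def2-SVP raises the barrier, counted from the separated molecules, by 10.6 kcal/mol, both in electronic energy in the gas phase. For the second single point, set against B3LYP-D3(BJ)/def2-SVP, ωB97M-V/def2-TZVP//B3LYP-D3(BJ)/def2-SVP raises the barrier, counted from the separated molecules, by 11.1 kcal/mol, both in electronic energy in the gas phase.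

Student: And the barriers themselves?

Tutor: Here is the same order of levels, beginning at the geometry's own. With the saddle point and the minima on both sides kept as optimised at B3LYP-D3(BJ)/def2-SVP, the barrier in electronic energy above the separated molecules in the gas phase comes to 57.3 kcal/mol at B3LYP-D3(BJ)/def2-SVP, 68.0 kcal/mol at M06-2X/def2-TZVP and 68.4 kcal/mol at ωB97M-V/def2-TZVP.

Student: And the reaction energies, at these levels?

Tutor: The calculation arrives at a 17.7 kcal/mol reaction energy in electronic energy between the separate, relaxed molecules of the two sides at B3LYP-D3(BJ)/def2-SVP in the gas phase. Next comes a 16.9 kcal/mol reaction energy in electronic energy between the separate, relaxed molecules of the two sides at M06-2X/def2-TZVP//B3LYP-D3(BJ)/def2-SVP in the gas phase. The last of the three is a 16.9 kcal/mol reaction energy in electronic energy between the separate, relaxed molecules of the two sides at ωB97M-V/def2-TZVP//B3LYP-D3(BJ)/def2-SVP in the gas phase.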